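The bonds to keep straight in `O=[S:3]1(=O)[CH2:1][CH:2]=[C:4](C2CC2)[CH2:7]1>>O=[S:3]=O.C1CC1[C:4]([CH:2]=[CH2:1])=[CH2:7]`: C1-S3 and C7-S3 break, and no bond appears between atoms that were unbonded on the left.

As drawn, from left to right, this step is a cheletropic loss of sulfur dioxide from a 3-sulfolene to a diene.

The reactant, `O=[S:3]1(=O)[CH2:1][CH:2]=[C:4](C2CC2)[CH2:7]1`, is a five-membered ring running S3, C1, C2, C4, C7 and back to S3. S3 carries two oxygens, each doubly bonded, and both stay on it. C1 and C7 are the two ring methylenes, one on either side of S3, each with two hydrogens. C2 bears one hydrogen and is double-bonded to C4. C4 bears no hydrogen; its substituent is a cyclopropyl group, a three-membered carbon ring with no labels on it, and none of its bonds is on the list of changes. Note to self on the labels: C4 is bonded to C2 and C7, and C2 is bonded to C1. The substituted alkene carbon therefore stands on the C7 side of the ring, and the alkene carbon with the hydrogen stands on the C1 side. The drawing has no formal charges on either side: one neutral molecule on the left, two neutral molecules on the right.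

Once C1-S3 and C7-S3 are gone, S3 is bonded to its two oxygens alone, as sulfur dioxide, `O=S=O`. In the diene `[CH2:1]=[CH:2][C:4](=[CH2:7])C1CC1` the five-membered ring is gone: C1-C2 rises to a double bond, C4-C7 rises to a double bond, and C2-C4 drops to a single bond. C1 and C7 are now terminal methylenes, and C4 still bears the cyclopropyl group.

B3LYP-D3(BJ)/def2-SVP for energies, geometries and harmonic frequencies alike, an ideal gas at 298.15 K and 1 atm; in this class one molecule passes through the saddle point, and barriers count from the reactant at its lowest located minimum. A Gibbs free energy of activation adds to the electronic barrier the changes in zero-point energy, thermal enthalpy and, times minus the temperature, entropy. A correction of -2.2 kcal/mol leads from 18.9 kcal/mol in electronic energy to 16.7 kcal/mol in free energy. By itself the entropy term is -0.7 kcal/mol: on one molecule's way to the saddle point, translation and nearly all rotation stay as they were. Over 488 counted reactions of the class: a median of -2.6 kcal/mol, -3.3 kcal/mol to -1.8 kcal/mol for four in five; here it lies inside that range. Among these reactions a correction of -2.6 kcal/mol brought the electronic barrier to the one in free energy, within a margin of 0.8 kcal/mol, in at least four cases in five. Here: 16.3 kcal/mol with the median correction, 16.7 kcal/mol by the calculation: 0.4 kcal/mol apart, inside the margin. B3LYP-D3(BJ)/def2-SVP puts this step's electronic barrier too low: on the same geometries ωB97M-V/def2-TZVP gives 34.4 kcal/mol.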